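Two groups stand next to the reacting atoms in `CS[CH:5]=[C:3]=O.CC(C)(C)OC[CH:4]=[O:9]>>CS[C@H:5]1[C:3](=O)[O:9][C@H:4]1COC(C)(C)C`: a methylthio group on C5 and a tert-butoxymethyl group on C4. As drawn, from left to right, this step is a [2+2] cycloaddition of a ketene with a carbonyl compound to a beta-lactone.

The ketene partner is a short cumulated chain: C5 is doubly bonded to C3, and C3 is doubly bonded to an oxygen atom that carries no label. C5 bears one hydrogen and the sulfur of the methylthio group, and the methyl group stands on that sulfur, one atom away from the reacting carbon. C3 bears no hydrogen and no substituent beyond its two double bonds. The other partner is an aldehyde, tert-butoxyacetaldehyde. Its carbonyl carbon C4 bears one hydrogen and a methylene group, and its oxygen O9 is bonded to C4 alone. The ether oxygen of the side chain stands on that methylene group, two bonds from C4, and carries the tert-butyl group. Neither the sulfur nor the ether oxygen is among the atoms whose bonds change.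

Two bonds form: C5-C4 joins the terminal ketene carbon to the aldehyde carbon, and C3-O9 joins the central ketene carbon to the aldehyde oxygen. C5-C3 drops to a single bond, and C4-O9 drops to a single bond. New in the product is a four-membered ring of C5, C3, O9 and C4, with the carbonyl oxygen on C3 outside the ring. C5 now bears the methylthio group and a hydrogen, C4 the tert-butoxymethyl group and a hydrogen, and both are drawn as stereocentres.

Gas phase, electronic energies, barriers from the separated molecules; the geometries come from B3LYP-D3(BJ)/def2-SVP. This step's barrier reads 22.5 kcal/mol at B3LYP/def2-SVP and 14.9 kcal/mol at B3LYP-D3(BJ)/def2-SVP, a move by -7.6 kcal/mol. Of its class 357 steps are computed alike: for them that move has a median of -5.8 kcal/mol, and eight of ten lie between -7.6 kcal/mol and -4.4 kcal/mol: this step lies at the lower edge of that span. The barrier at B3LYP/def2-SVP with the class's median added came within 1.8 kcal/mol of the barrier at B3LYP-D3(BJ)/def2-SVP in eight of ten or more of these steps: allow for as much on a next step of the class. Held against this step: the sum, 16.7 kcal/mol, lies 1.8 kcal/mol from the barrier at B3LYP-D3(BJ)/def2-SVP, 14.9 kcal/mol: inside the allowance.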